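`CN(C)C(=O)[C@@:9](C)([O:2][C:5](C)=[O:3])[CH3:4]`

The bond to make is H4-O3 and the bonds to break are H4-C4 and C9-O2 in `CN(C)C(=O)[C@@:9](C)([O:2][C:5](C)=[O:3])[CH3:4]>>C[C:5]([OH:3])=[O:2].CN(C)C(=O)[C:9](C)=[CH2:4]`. The step drawn here, read from left to right, is an ester pyrolysis (syn elimination of an acid from a carboxylic or carbonic ester).

The left side is one molecule, an acetate ester whose alcohol oxygen, O2, is bonded to C9. C9 carries four groups: O2, the methyl carbon C4, a second methyl group and the carbonyl carbon of a dimethylamide group. H4 is one of the three hydrogens on C4. In the acetate part, C5 carries a methyl group, a single bond to O2 and a double bond to O3.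

The right side is two molecules. One is acetic acid. The other is a methacrylamide bearing the dimethylamide group, with C4 as its methylene end. H4 passes from C4 to O3, and O3 becomes the hydroxyl oxygen of the acid. O2 leaves C9. C5-O3 drops to a single bond. O2-C5 rises to a double bond, and O2 becomes the carbonyl oxygen of the acid. C4-C9 rises to a double bond, with the amide carbonyl carbon attached at C9.

Each reaction energy is taken between the separate, relaxed molecules of the two sides; only the level of the energy changes: the geometries are those of B3LYP-D3(BJ)/def2-SVP; all energies are electronic energies in the gas phase. For this step the calculation gives a reaction energy of 12.2 kcal/mol at B3LYP/def2-SVP and of 19.3 kcal/mol at B3LYP-D3(BJ)/def2-SVP: the reaction energy shifts by +7.1 kcal/mol. For this class (220 counted steps), the median shift is +4.8 kcal/mol, with eight of ten between +3.9 kcal/mol and +6.5 kcal/mol; this step is among those counted and lies over that span. Given a further step of the class, add 4.8 kcal/mol to its reaction energy at B3LYP/def2-SVP to estimate the one at B3LYP-D3(BJ)/def2-SVP, with a margin of 1.7 kcal/mol (how far the span above reaches from its median); such a margin covers the move from one level to the other and says nothing of the error left at the second. For this step the rule yields 12.2 kcal/mol plus 4.8 kcal/mol, that is 17.0 kcal/mol; the calculation at B3LYP-D3(BJ)/def2-SVP has 19.3 kcal/mol, 2.3 kcal/mol away, outside the margin.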